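Two bonds have to be made in `C[C:6]#[N+:3][S-:7].O=S(=O)(c1ccc(Cl)cc1)[C:1]#[N:8]>>C[c:6]1[n:3][s:7][c:1](S(=O)(=O)c2ccc(Cl)cc2)[n:8]1`: C6-N8 and S7-C1. Nothing on the left has to break outright. C6-N3 and N8-C1 are triple bonds as drawn, and in the product both are bonds of the ring. S7, the negatively charged end of the left partner as drawn, is bonded to N3, which carries the positive charge. The methyl group stays on C6, and the sulfonyl group with its chlorophenyl ring stays on C1. The product carries a five-membered ring.

The step drawn here, read from left to right, is a 1,3-dipolar cycloaddition of a nitrile sulfide to a cyano group.

What has to be known about this step? How high is the climb from the complex of the two partners to the saddle point? Is that height a single number, or does it change with the kind of energy one quotes? Does the standard state matter, or the treatment of the low modes? And where does the path end?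

Before any height is quoted, its terms have to be fixed. What follows is electronic energy at ωB97M-V/def2-TZVP on geometries from B3LYP-D3(BJ)/def2-SVP in the gas phase, with each barrier counted from the complex of the two partners, wherever nothing else is named. On those terms the calculation finds a barrier that comes to 4.8 kcal/mol in electronic energy above the complex of the two partners at ωB97M-V/def2-TZVP//B3LYP-D3(BJ)/def2-SVP in the gas phase.

What becomes of that height once zero-point energy enters? The same saddle point then carries a barrier that comes to 4.9 kcal/mol in electronic energy with zero-point energy above the complex of the two partners at ωB97M-V/def2-TZVP//B3LYP-D3(BJ)/def2-SVP in the gas phase. Does the geometry method tell the same tale? There, the barrier, counted from the complex of the two partners, moves by 0.1 kcal/mol when electronic energy with zero-point energy takes the place of electronic energy at B3LYP-D3(BJ)/def2-SVP in the gas phase: the two values count as about the same.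

And enthalpy? For this kind of energy the calculation has a barrier that comes to 4.1 kcal/mol in enthalpy above the complex of the two partners at ωB97M-V/def2-TZVP//B3LYP-D3(BJ)/def2-SVP in the gas phase. The barrier, counted from the complex of the two partners, moves by 0.7 kcal/mol when enthalpy takes the place of electronic energy at B3LYP-D3(BJ)/def2-SVP in the gas phase: the two values count as about the same.

The quantity of activation that enters a rate constant is the difference between the transition state and the state it is counted from, at a given temperature and standard state.

What does that quantity come to here? The saddle point stands at a barrier that comes to 6.0 kcal/mol in free energy (harmonic, 1 atm) above the complex of the two partners at ωB97M-V/def2-TZVP//B3LYP-D3(BJ)/def2-SVP in the gas phase. The barrier, counted from the complex of the two partners, rises by 1.2 kcal/mol when free energy (harmonic, 1 atm) takes the place of electronic energy at B3LYP-D3(BJ)/def2-SVP in the gas phase.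

Does the choice of standard state touch this? The other choice brings a barrier that comes to 6.0 kcal/mol in free energy (harmonic, 1 M) above the complex of the two partners at ωB97M-V/def2-TZVP//B3LYP-D3(BJ)/def2-SVP in the gas phase.

What of the low modes? Their treatment after Grimme brings a barrier that comes to 5.8 kcal/mol in free energy (low modes after Grimme, 1 atm) above the complex of the two partners at ωB97M-V/def2-TZVP//B3LYP-D3(BJ)/def2-SVP in the gas phase. The barrier, counted from the complex of the two partners, moves by 1.0 kcal/mol when free energy (low modes after Grimme, 1 atm) takes the place of electronic energy at B3LYP-D3(BJ)/def2-SVP in the gas phase: the two values count as about the same. The other standard state then brings a barrier that comes to 5.8 kcal/mol in free energy (low modes after Grimme, 1 M) above the complex of the two partners at ωB97M-V/def2-TZVP//B3LYP-D3(BJ)/def2-SVP in the gas phase.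

Where does the step lead? The path ends with a reaction energy that comes to -59.7 kcal/mol in electronic energy between the minima at the two ends of the path at ωB97M-V/def2-TZVP//B3LYP-D3(BJ)/def2-SVP in the gas phase. Beside it stands a reaction energy that comes to -53.2 kcal/mol in electronic energy between the minima at the two ends of the path at B3LYP-D3(BJ)/def2-SVP in the gas phase.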